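A: What stands on each side of this step, and which bonds change between the two?

B: Start with the drawing, `CC(=O)c1ccc([C@H:3]2[CH:4]=[CH:1][CH2:8][O:6][S@:9]2=O)cc1>>CC(=O)c1ccc(/[CH:3]=[CH:4]/[CH:1]=[CH2:8])cc1.O=[S:9]=[O:6]`. C3 carries a benzene ring with an acetyl group in the para position, and it is bonded directly to sulfur. C8 is a methylene group bonded to the ring oxygen O6. S9 carries a further oxygen, double-bonded and outside the ring. As drawn, from left to right, this step is a retro-hetero-Diels-Alder loss of sulfur dioxide from a sultine to a diene.

The left side is one molecule, a six-membered ring of four carbons, one oxygen and one sulfur. Its only ring double bond lies between C4 and C1, and C3 and S9 are both drawn as stereocentres. The right side has two molecules: the diene `C=C/C=C/c1ccc(C(C)=O)cc1` and sulfur dioxide `O=S=O`.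

C3-S9 breaks, and C8-O6 breaks in the same step. No bond on the right joins two atoms that were unbonded on the left. C3-C4 rises to a double bond, C1-C8 rises to a double bond, and C4-C1 drops to a single bond. O6-S9 rises to a double bond, and O6 is now an oxygen of sulfur dioxide. The C3-C4 double bond is drawn trans, with the benzene ring on C3 opposite C1 on C4. C8 is the terminal methylene of the diene, and C3 at the other end bears the benzene ring. Neither C3 nor S9 is a stereocentre on the right.

Throughout this class one molecule becomes two; both reaction energies are taken between the separate, relaxed molecules of the two sides, the reactant side's energy being taken off the product side's; energies, geometries and harmonic frequencies alike come from B3LYP-D3(BJ)/def2-SVP, gas phase; 298.15 K, every species an ideal gas at 1 atm. For this step the calculation gives a reaction energy of 11.4 kcal/mol in electronic energy and of -5.2 kcal/mol in free energy: its correction is -16.6 kcal/mol. The entropy term alone comes to -14.4 kcal/mol: two molecules move and turn freely where one did, and what was vibration is now free motion; zero-point energy and thermal enthalpy make up the other -2.2 kcal/mol of the correction. Leaving the class aside and counting all 8,144 computed steps in which one molecule becomes two, none larger than 24 non-hydrogen atoms, the corrections have their median at -15.1 kcal/mol; -17.1 kcal/mol to -13.3 kcal/mol holds four in five; for a step whose class is not counted, that gives: electronic reaction energy less 15.1 kcal/mol, margin 2.0 kcal/mol. That margin comes from the steps counted, most of which lose a small molecule, and does not hold for every class: many steps that split a molecule take off about 18 kcal/mol. Within the class, over 326 counted steps, the correction has its median at -16.3 kcal/mol; -17.0 kcal/mol to -15.7 kcal/mol holds four of five; this step's own correction lies inside that range. The finer rule puts the reaction energy in free energy of a further step of the class at its electronic reaction energy less 16.3 kcal/mol, margin 0.7 kcal/mol (how far that range reaches from its median); the two margins come from how far the corrections scatter; the error of the level itself is in neither. Here the rule by the count of molecules yields -3.7 kcal/mol and the calculation -5.2 kcal/mol: a gap of 1.5 kcal/mol, inside that rule's margin of 2.0 kcal/mol. With the class known, 11.4 kcal/mol less 16.3 kcal/mol comes to -4.9 kcal/mol, which leaves 0.3 kcal/mol to the computed -5.2 kcal/mol, inside the class's margin of 0.7 kcal/mol; the nearer estimate is the class's. A basis as small as def2-SVP describes oxidised sulfur poorly. B3LYP-D3(BJ)/def2-SVP puts this step's electronic reaction energy too high: on the same geometries ωB97M-V/def2-TZVP gives +6.2 kcal/mol.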